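The bonds to be made and broken can be read from the labelled reaction `CN(C)C(=O)[C@H:3]1[CH2:11][C@@H:10]2[CH:8]=[CH:1][C@H:5]1[CH:6]=[CH:7]2>>CN(C)C(=O)[CH:3]=[CH2:11].[cH:10]1[cH:8][cH:1][cH:5][cH:6][cH:7]1`. The step drawn here, read from left to right, is a retro-Diels-Alder loss of an alkene from a bicyclooctadiene to an arene. No bond forms between atoms that are separate in the reactant, and two bonds break: C10-C11 and C5-C3. The reactant `CN(C)C(=O)[C@H:3]1[CH2:11][C@H:10]2[CH:7]=[CH:6][C@@H:5]1[CH:1]=[CH:8]2` is a bicyclic skeleton of eight carbon atoms. C10 and C5 are its bridgeheads, each bearing one hydrogen, and three two-carbon bridges join them. One bridge is the double bond C8=C1, with C8 attached to C10 and C1 attached to C5. A second is the double bond C7=C6, with C7 attached to C10 and C6 attached to C5. The third is saturated: C11 is a methylene carbon attached to C10, and C3 is attached to C5. C3 bears one hydrogen and the dimethylamide group, joined through its carbonyl carbon, with two methyl groups on the nitrogen. This group is the only substituent on the skeleton. The skeleton contains three six-membered rings, and the ring of C10, C8, C1, C5, C6 and C7 holds both double bonds. C3, C5 and C10 are stereocentres as drawn. Cleaving C10-C11 and C5-C3 separates the saturated bridge from that ring. C3-C11 rises to a double bond, giving the alkene `[CH2:11]=[CH:3]C(=O)N(C)C`, in which C3 bears hydrogen and the dimethylamide group and C11 is a methylene end. C10-C8, C10-C7, C1-C5 and C5-C6 gain double-bond character, while C8-C1 and C6-C7 become ring bonds of benzene, `c1ccccc1`, a newly aromatic six-carbon ring with one hydrogen on each atom. In this class one molecule passes through the saddle point; level, geometries and harmonic frequencies: B3LYP-D3(BJ)/def2-SVP, gas phase; both barriers count from the reactant at its lowest located minimum. Vibrations keep half a quantum each even at absolute zero: the zero-point energy; its change on the way to the saddle point goes into the barrier. In electronic energy 23.0 kcal/mol, with zero-point energy 20.6 kcal/mol: this reaction's correction comes to -2.4 kcal/mol. Over 113 counted reactions of the class: a median of -2.7 kcal/mol, -3.0 kcal/mol to -2.5 kcal/mol for four in five. Among these reactions a correction of -2.7 kcal/mol brought the electronic barrier to the one with zero-point energy, within a margin of 0.3 kcal/mol, in at least four cases in five. Here: 23.0 kcal/mol less 2.7 kcal/mol leaves 20.3 kcal/mol, against 20.6 kcal/mol computed: 0.3 kcal/mol apart, inside the margin. This step's electronic barrier is better taken from ωB97M-V/def2-TZVP, which on the same geometries gives 30.7 kcal/mol.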